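Given only `C(C(=O)[C@H]([CH:10]=[O:5])C)CCCCCC.[C:11]1(CCOC[CH:6]=1)[N:7]1CCC[C@H]1[C:3](=O)[OH:8]>>C(CCCC)CCC(=O)[C@H]([C@@H:10]([OH:5])[C@H:6]1/[C:11](=[N+:7]2/[C@H]([C:3](=O)[O-:8])CCC2)CCOC1)C`, the forecaster reasoned that the enamine carbon C6 should attack the aldehyde carbon C10, and that the acid should deliver H8 to O5 in the same event. In kind, the step is an addition of a proline enamine to an aldehyde. What can be read off the drawing? In the reactants C10 is double-bonded to O5, C11 and C6 are joined by a double bond, N7 sits on C11, and H8 sits on O8 of the acid. In the product C10 and C6 are bonded, the former H8 sits on O5, C10-O5 and C11-C6 are single bonds, N7 and C11 are joined by a double bond, N7 carries a formal positive charge and O8 a formal negative one.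

What would a height for this step depend on? The forecaster thought the acid should activate the aldehyde strongly, and that the ring nitrogen should push electron density through C11 into C6. It reasoned that other factors should raise the barrier. The ether oxygen was expected to weaken the enamine slightly through its inductive pull. The branch next to C10 was expected to work against the attack, although the neighbouring ketone should make C10 more electrophilic. The forecaster reasoned that separating charge should cost something, and that the moving proton should neutralise the developing alkoxide. The forecaster concluded with one figure for the barrier.

And the geometry? The forecaster judged that the zwitterionic product should not be strongly favoured, so the transition state should not be very early. It reasoned that the carbon-carbon bond should be fairly advanced, since charge would have to build up before the proton moved. It thought that the alkoxide character on O5 should pull the proton strongly, and that H8 should be nearly shared and slightly closer to O5.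

What must be fixed before any of this can be tested? For what follows, energies are gas-phase free energy (low modes after Grimme, 298 K, 1 atm), measured from the partners' complex, unless said otherwise. Structures and energies rest on OrbMol v2, a neural network potential.

How high is the step, then? The computation finds a barrier of 19.6 kcal/mol. The blind guess of 13.0 kcal/mol for the barrier lay 6.6 kcal/mol too low. And the two sides of the step? Here the computed value is a reaction energy of 5.8 kcal/mol, between the path's two minima. The barrier belongs to a single initial conformer.

How long is the new carbon-carbon bond at the transition state? The product carries C10-C6 of length 1.57 Å in the path's last minimum, and the optimised saddle point shows a C10-C6 length of 1.98 Å in the transition state. The forecast of 1.95 Å for C10-C6 came out 0.03 Å too short.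

A distance alone leaves open how much bond stands there. Wiberg bond orders stem from GFN2-xTB. At the saddle point the carbon and nitrogen atoms show C10-C6 with a bond order of 0.43 at the saddle point, C11-C6 with a bond order of 1.31 and N7-C11 with a bond order of 1.39. Around the oxygens stand C10-O5 with a bond order of 1.41 and O8-C3 with a bond order of 1.26.

That leaves the proton, and the question of which oxygen holds it. In the reactant H8 is bound to O8, with H8-O8 at 0.98 Å at the reactant end of the path, and in the product it is bound to O5, with O5-H8 of length 0.98 Å in the path's last minimum. The saddle point has H8-O8 with a bond order of 0.62 in the transition structure and O5-H8 with a bond order of 0.21. And the distances there? O5-H8 in the transition state, 1.41 Å, is longer than H8-O8, 1.06 Å. The blind guess of 1.20 Å for O5-H8 in the transition state turned out 0.21 Å too short. The potential was trained to match ωB97M-V/def2-TZVPD. The energy of the saddle point was lowered by three tenths of a kcal/mol, to agree with DFT on like steps.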